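Student: How far does the barrier of one step differ from one level of theory to another?

Let us take a single step and begin with its structures. In `CC[Si:5](C)(C)[N:3](C)[C:1](C)=[O:9]`, the silicon Si5 carries an ethyl group and two methyl groups, and it is bonded to N3. N3 also bears a methyl group and is bonded to C1, which bears a methyl group and is double-bonded to O9. On the other side stands `CC[Si:5](C)(C)[O:9]/[C:1](C)=[N:3]/C`, with Si5 now on O9 and the methyl group still on N3.

Reading the two drawings against each other, Si5-O9 forms and Si5-N3 breaks, while N3-C1 rises to a double bond and C1-O9 drops to a single bond. As drawn, from left to right, this step is a 1,3-shift of a silyl group from nitrogen to oxygen.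

The saddle point and the minima on both sides were optimised at B3LYP-D3(BJ)/def2-SVP. Every other level is a single point on those geometries. So there are two questions for us. What barrier does each level give? And by how much does each value differ from the one at the geometry's own level?

Before any energy, a word on conventions: unless something else is named, an energy here is an electronic energy at B3LYP-D3(BJ)/def2-SVP in the gas phase and a barrier is counted from the reactant at its lowest located minimum. Our starting value is a barrier of 18.2 kcal/mol above the reactant at its lowest located minimum, in electronic energy at B3LYP-D3(BJ)/def2-SVP in the gas phase.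

Two of the single points change the basis set alone. The first of them gives a barrier of 17.1 kcal/mol above the reactant at its lowest located minimum, in electronic energy at B3LYP-D3(BJ)/6-31G(d)//B3LYP-D3(BJ)/def2-SVP in the gas phase. The second gives a barrier of 17.7 kcal/mol above the reactant at its lowest located minimum, in electronic energy at B3LYP-D3(BJ)/def2-TZVP//B3LYP-D3(BJ)/def2-SVP in the gas phase.

The other three single points change the functional as well. Here the calculation arrives at a barrier of 16.8 kcal/mol above the reactant at its lowest located minimum, in electronic energy at M06-2X/6-31G(d)//B3LYP-D3(BJ)/def2-SVP in the gas phase. Next comes a barrier of 15.9 kcal/mol above the reactant at its lowest located minimum, in electronic energy at PBE0-D3(BJ)/def2-TZVP//B3LYP-D3(BJ)/def2-SVP in the gas phase. The remaining single point yields a barrier of 19.5 kcal/mol above the reactant at its lowest located minimum, in electronic energy at ωB97X-D/6-311+G(d,p)//B3LYP-D3(BJ)/def2-SVP in the gas phase.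

The minima on both sides also give a reaction energy at each level, and we can take them in the same order. We start from a reaction energy of 4.7 kcal/mol between the reactant and the product, each at its lowest located minimum, in electronic energy at B3LYP-D3(BJ)/def2-SVP in the gas phase. The two changes of basis set bring a reaction energy of 3.3 kcal/mol between the reactant and the product, each at its lowest located minimum, in electronic energy at B3LYP-D3(BJ)/6-31G(d)//B3LYP-D3(BJ)/def2-SVP in the gas phase and a reaction energy of 2.9 kcal/mol between the reactant and the product, each at its lowest located minimum, in electronic energy at B3LYP-D3(BJ)/def2-TZVP//B3LYP-D3(BJ)/def2-SVP in the gas phase. The next level gives a reaction energy of 2.8 kcal/mol between the reactant and the product, each at its lowest located minimum, in electronic energy at M06-2X/6-31G(d)//B3LYP-D3(BJ)/def2-SVP in the gas phase. After it come a reaction energy of 3.8 kcal/mol between the reactant and the product, each at its lowest located minimum, in electronic energy at PBE0-D3(BJ)/def2-TZVP//B3LYP-D3(BJ)/def2-SVP in the gas phase and a reaction energy of 6.0 kcal/mol between the reactant and the product, each at its lowest located minimum, in electronic energy at ωB97X-D/6-311+G(d,p)//B3LYP-D3(BJ)/def2-SVP in the gas phase.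

Now to your question itself: how far does each barrier lie from the starting value? Take the basis sets in turn. Set against B3LYP-D3(BJ)/def2-SVP, B3LYP-D3(BJ)/6-31G(d)//B3LYP-D3(BJ)/def2-SVP lowers the barrier, counted from the reactant at its lowest located minimum, by 1.1 kcal/mol; both barriers are in electronic energy in the gas phase. With the second basis set, set against B3LYP-D3(BJ)/def2-SVP, B3LYP-D3(BJ)/def2-TZVP//B3LYP-D3(BJ)/def2-SVP moves the barrier, counted from the reactant at its lowest located minimum, by 0.5 kcal/mol: the two values count as about the same; both barriers are in electronic energy in the gas phase. Turning to the three remaining levels, set against B3LYP-D3(BJ)/def2-SVP, M06-2X/6-31G(d)//B3LYP-D3(BJ)/def2-SVP lowers the barrier, counted from the reactant at its lowest located minimum, by 1.4 kcal/mol; both barriers are in electronic energy in the gas phase. Next, set against B3LYP-D3(BJ)/def2-SVP, PBE0-D3(BJ)/def2-TZVP//B3LYP-D3(BJ)/def2-SVP lowers the barrier, counted from the reactant at its lowest located minimum, by 2.3 kcal/mol; both barriers are in electronic energy in the gas phase. And for the final level, set against B3LYP-D3(BJ)/def2-SVP, ωB97X-D/6-311+G(d,p)//B3LYP-D3(BJ)/def2-SVP raises the barrier, counted from the reactant at its lowest located minimum, by 1.3 kcal/mol; both barriers are in electronic energy in the gas phase.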